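The structures as drawn, `C1CC1[N+:9](=[CH2:7])[O-:6].C/[N:3]=[CH:5]/CC(F)(F)F>>C[N:3]1[CH2:7][N:9](C2CC2)[O:6][C@H:5]1CC(F)(F)F`, place a cyclopropyl group on N9, which is bonded to O6 and to C7, a methylene end; N3 carries a methyl group, and C5 carries one hydrogen and a trifluoroethyl group. As drawn, from left to right, this step is a 1,3-dipolar cycloaddition of a nitrone to an imine. Partner A is `[CH2:7]=[N+:9]([O-:6])C1CC1`, which bears O6, C7 and N9, and partner B is `C/[N:3]=[CH:5]/CC(F)(F)F`, which bears N3 and C5. Two bonds form, C7-N3 and O6-C5, and the drawn product holds them in a ring of five atoms: N3, C7, N9, O6 and C5. In the same step, C7-N9 and N3-C5 each drop to a single bond.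

Do the two new bonds develop in one sweep, or does one run ahead of the other? Which partner gives electrons? What does it cost to bend each partner into shape, and how high is the barrier?

The optimised exo saddle point has a single imaginary frequency of 424i cm-1 and 2.05 Å for C7-N3 and 1.96 Å for O6-C5 at the transition state. The product has a C7-N3 distance of 1.46 Å at the product end of the path and an O6-C5 distance of 1.43 Å. How far has each new bond come at the saddle point? The bond orders are of Wiberg's kind, in the IAO basis and the charges are IAO charges, at B3LYP-D3(BJ)/def2-SVP. In the calculation, C7-N3 has covered 43% of the way to its product bond order at the transition state, and O6-C5 has covered 46% of the way to its product bond order. Along the path O6-C5 and C7-N3 change together, and the path has a single stage. On the position of the saddle point between the two ends, the transition state is central.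

Which way does charge move? Partner A has given up 0.07 e of charge at the transition state, and partner B has taken up 0.07 e of charge at the transition state. The frontier orbitals stand beside this: the gap from the HOMO of partner A to the LUMO of partner B at B3LYP-D3(BJ)/def2-SVP, 5.5 eV, is smaller than the gap from the HOMO of partner B to the LUMO of partner A at B3LYP-D3(BJ)/def2-SVP, 6.4 eV.

Now the energies. Energies are given in electronic energy at ωB97M-V/def2-TZVP//B3LYP-D3(BJ)/def2-SVP in the gas phase and a barrier is counted from the complex of the two partners, unless something else is named. For the cost of bending and the return from the contact of the partners, the 23.0 kcal/mol of electronic energy to distort partner A, the 14.2 kcal/mol of electronic energy to distort partner B and the electronic interaction energy of -23.9 kcal/mol between them add up to the barrier of 13.3 kcal/mol in electronic energy above the separated molecules at B3LYP-D3(BJ)/def2-SVP in the gas phase. From the complex, the step has a 20.3 kcal/mol barrier above the complex of the two partners, in electronic energy at ωB97M-V/def2-TZVP//B3LYP-D3(BJ)/def2-SVP in the gas phase. Where does the step end? The calculation arrives at a reaction energy that comes to -19.4 kcal/mol between the minima at the two ends of the path, in electronic energy at ωB97M-V/def2-TZVP//B3LYP-D3(BJ)/def2-SVP in the gas phase.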